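Student: Which bonds have to be made and broken in `CC(=O)[C:4](/[CH:7]=[CH:6]\[CH:9]=[CH2:3])=[O:1]>>CC(=O)[C:4]1=[CH:7][CH:6]=[CH:9][CH2:3][O:1]1`, and what does the calculation say of its reaction energy?

Tutor: The bond to be made is C3-O1, the one new link between two atoms. No link between two atoms is cut: C4-O1, C3-C9 and C6-C7 each drop to a single bond, and C9-C6 and C7-C4 each rise to a double bond. The step drawn here, read from left to right, is a 6 pi electrocyclic ring closure. The reactant, `[CH2:3]=[CH:9]/[CH:6]=[CH:7]\[C:4](=[O:1])C(C)=O`, is an open-chain diketone with its two carbonyl groups side by side. C4 is the carbonyl carbon that bears O1, and it carries an acetyl group. From C4 the chain runs through C7, C6 and C9 to C3, a terminal methylene end. The double bond C6-C7 is drawn cis, with C4 and C9 on the same side of it. The product, `CC(=O)[C:4]1=[CH:7][CH:6]=[CH:9][CH2:3][O:1]1`, is a six-membered ring of five carbons and one oxygen, and O1 is that ring oxygen. On either side of O1 stand C3, with its two hydrogens, and C4, with the acetyl group. The class is one in which one molecule becomes another; the two reaction energies told here are taken between the reactant and the product, each at its lowest located minimum, as the product side's energy less the reactant side's; the level is B3LYP-D3(BJ)/def2-SVP in the gas phase, for geometries and harmonic frequencies too; free energies are for ideal gases at 298.15 K, each species at 1 atm. The electronic reaction energy of this step, -2.7 kcal/mol, becomes 0.5 kcal/mol in free energy: the correction amounts to +3.2 kcal/mol. Zero-point energy and thermal enthalpy give +0.9 kcal/mol of the correction, the entropy term +2.3 kcal/mol. Over all 14,077 computed steps in which one molecule becomes another, whatever their class, none larger than 26 non-hydrogen atoms, the corrections centre on a median of 0.0 kcal/mol, with four in five between -1.7 kcal/mol and +2.8 kcal/mol; for a step whose class is not counted, that gives: the electronic reaction energy as it stands, margin 2.8 kcal/mol. Narrowed to this class (178 counted steps) the median correction is +3.2 kcal/mol and four in five fall between +2.7 kcal/mol and +3.6 kcal/mol; the step told here stands inside that range. To estimate the reaction energy in free energy of a further step of this class, add 3.2 kcal/mol to its electronic reaction energy and allow 0.5 kcal/mol, as far as that range reaches from the median; it is the correction's spread that the margin measures: how accurate the reaction energy is at this level is another matter. This step by the coarser rule: -2.7 kcal/mol unchanged, against 0.5 kcal/mol from the calculation, a gap of 3.2 kcal/mol, outside that rule's margin of 2.8 kcal/mol. With the class's median, -2.7 kcal/mol plus 3.2 kcal/mol, the estimate for this step, 0.5 kcal/mol, meets the computed value to the tenth; on this step the class's rule is the closer of the two.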